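Faced with `C1C[N+:4]([O-:6])=[CH:5]C1.C[C:9]#[C:2]c1ccco1>>C[C:9]1=[C:2](c2ccco2)[O:6][N:4]2CCC[C@H:5]21`, the forecaster reasoned that the two new bonds need not form to the same extent. As drawn, from left to right, this step is a 1,3-dipolar cycloaddition of a nitrone to an alkyne. In the structures as drawn, partner A is `[O-:6][N+:4]1=[CH:5]CCC1`, which bears N4, C5 and O6, and partner B is `C[C:9]#[C:2]c1ccco1`, which bears C2 and C9. Partner A is a five-membered ring in which N4 carries O6 and a double bond to C5; N4 bears the formal positive charge and O6 the formal negative one. In partner B a triple bond joins C2 to C9, with the furyl group on C2 and the methyl group on C9. Two bonds form, C5-C9 and O6-C2, so a new five-membered ring of C5, N4, O6, C2 and C9 closes in the product. C5-N4 drops to a single bond, and C9-C2 is drawn as a double bond in the product.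

The forecaster reasoned that the furyl group on C2 could delocalize charge or radical character building there while the bond to O6 was still long. The methyl group on C9 was thought to offer only weak donation. The forecaster judged C5 and C9 the better-matched orbital pair. It thought O6 the harder, less polarizable terminus. C5-C9 was expected to be clearly more advanced than O6-C2 at the transition state, with the furyl group stabilizing the lagging end. Partner B should have to bend at both C2 and C9, and that bending should raise the barrier. The forecaster reasoned that partner B lacked the strong activation of a conjugated acceptor. To the forecaster, the free-energy barrier would combine that electronic climb with the entropic cost of bringing two molecules together at standard concentration. The forecaster pictured a central transition state.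

In the calculation, the path runs in one stage. For the energies that come next, here the level is ωB97M-V/def2-TZVP//B3LYP-D3(BJ)/def2-SVP in the gas phase, energies are told in free energy (low modes after Grimme, 1 M) and a barrier is measured from the separated molecules, save where something else is named. The saddle point presents a barrier of 10.6 kcal/mol at B3LYP-D3(BJ)/def2-SVP in the gas phase, in electronic energy, above the separated molecules. Level after level on the same structures (the saddle point and the minima on both sides, from B3LYP-D3(BJ)/def2-SVP), the barrier in free energy (low modes after Grimme, 1 M) above the separated molecules in the gas phase reads 23.3 kcal/mol at B3LYP-D3(BJ)/def2-SVP, 23.1 kcal/mol at B3LYP-D3(BJ)/6-31G(d), 22.2 kcal/mol at PBE0-D3(BJ)/def2-SVP, 30.5 kcal/mol at ωB97X-D/def2-TZVP and 28.3 kcal/mol at ωB97M-V/def2-TZVP. The blind forecast of 26.0 kcal/mol for the barrier in free energy (low modes after Grimme, 1 M) above the separated molecules at ωB97M-V/def2-TZVP//B3LYP-D3(BJ)/def2-SVP in the gas phase lies 2.3 kcal/mol under the calculated value. The reaction as a whole comes to a reaction energy of -32.6 kcal/mol at ωB97M-V/def2-TZVP//B3LYP-D3(BJ)/def2-SVP in the gas phase, in free energy (low modes after Grimme, 1 M), between the separate, relaxed molecules of the two sides.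

The cost of deforming the partners enters next, and the electronic distortion energy of partner A at B3LYP-D3(BJ)/def2-SVP in the gas phase, 12.6 kcal/mol, and that of partner B, 13.4 kcal/mol, are about the same. Against this stands an electronic interaction energy of -15.3 kcal/mol between the two distorted partners at the transition state at B3LYP-D3(BJ)/def2-SVP in the gas phase.

The geometry of the saddle point gives the forming bonds their lengths. The optimised structure has C5-C9 measuring 2.15 Å at the transition state, and the forecast of 2.18 Å for C5-C9 is 0.03 Å longer than the calculated value and counts as a hit. For the other new bond the same structure has O6-C2 measuring 2.19 Å, and the forecast of 2.38 Å for O6-C2 is 0.19 Å longer than the calculated value.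

By bond order is meant the Wiberg bond order in the IAO basis, by charge the IAO charge, at B3LYP-D3(BJ)/def2-SVP. Between the partners, partner A has given up 0.06 e of charge at the transition state, and partner B has taken up 0.06 e of charge at the transition state. The new bonds carry a bond order of 0.36 for C5-C9 at the transition state and a bond order of 0.27 for O6-C2. C5-C9 has covered 37% of the way to its product bond order, while O6-C2 has covered 26% of the way to its product bond order. On average the two forming bonds stand at 31% of their change in bond order, with a synchronicity of 0.82 at the transition state. As for the look of the saddle point, the blind forecast that the transition state would be central does not hold: the transition state is early.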